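`C[CH2:1][CH2:8][C@@H:7](C)[C:6]#[N:13]` is the starting structure of the first reaction, and `Nc1c[nH:10][cH:12][cH:9]1` is that of the second reaction. What has to be known about each before any energy is asked for? What the molecule is, which atoms are labelled, and which bonds are there at the end that were not there at the start.

Take the first reaction in full: `C[CH2:1][CH2:8][C@@H:7](C)[C:6]#[N:13]>>C[CH:1]=[CH2:8].C[CH:7]=[C:6]=[NH:13]`. The starting molecule is an open chain of five carbons that ends in a cyano group, C6 triply bonded to N13. C7, next to the cyano carbon, is a stereocentre and bears a methyl group. C8 is a methylene group between C7 and C1, and C1 carries H1 and the terminal methyl group. Which bonds change? C1-H1 breaks and N13-H1 forms: the hydrogen leaves carbon and arrives on the nitrogen of the cyano group. C8-C7 breaks, and the chain parts there into two fragments. C1-C8 rises to a double bond, and C7-C6 rises to a double bond. The carbon-nitrogen triple bond of the cyano group is drawn double in the product. What is there at the end? `C[CH:1]=[CH2:8]` is a three-carbon alkene. `C[CH:7]=[C:6]=[NH:13]` holds C7, C6 and N13 in a row joined by two double bonds, with H1 on the nitrogen. The stereocentre at C7 is gone. At the saddle point the reacting atoms form a ring of six atoms.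

Now the second reaction: `Nc1c[nH:10][cH:12][cH:9]1>>NC1=[C-:9][CH2:12][NH:10][CH+]1`. The starting molecule is a five-membered ring of four carbons and one nitrogen, with an amino group outside the ring. The ring nitrogen is N10 and bears a hydrogen. C12 is its neighbour, C9 comes next and carries the former H9, and the carbon beyond C9 holds the amino group. Which bonds change here? C9-H9 breaks and C12-H9 forms: the hydrogen moves from one ring carbon to the adjacent one. The ring stays closed in the drawing, and the product `NC1=[C-:9][CH2:12][NH:10][CH+]1` is again a five-membered ring. In it C12 carries two hydrogens. C9 carries none, is drawn with a negative formal charge and is joined by a double bond to the amino-bearing carbon. The unlabelled carbon between N10 and the amino-bearing carbon is drawn with a positive formal charge. At the saddle point three of the four named atoms form a ring, and a bond that changes lies outside it.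

Where are the two alike, read off the drawings? Each starts from a single neutral molecule that contains nitrogen, and in each a hydrogen leaves a carbon atom. Where do they part? In the first reaction the hydrogen ends on nitrogen, a carbon-carbon bond breaks, and an open chain gives two neutral molecules. In the second reaction the hydrogen ends on a neighbouring carbon, the carbon skeleton is kept, and the one product is drawn with two formal charges. Counted out, the first reaction's one reactant molecule ends as two molecules, the second reaction's stays one; in both a hydrogen is among the atoms whose bonds form or break. The drawings show other differences besides this one.

From where is a barrier counted, and with which method? Each barrier is counted from the minimum at the reactant end of the path; all stand at ωB97M-V/def2-TZVP on geometries from B3LYP-D3(BJ)/def2-SVP in the gas phase. From where do the vibrational terms come? Temperature 298.15 K; zero-point and thermal terms from the frequencies at B3LYP-D3(BJ)/def2-SVP. For the first reaction, in kcal/mol: 72.4 in electronic energy, 67.1 with zero-point energy, 67.1 as an enthalpy, 67.4 as a free energy (harmonic, 1 atm), 67.2 as a free energy (low modes after Grimme, 1 M). The barrier of the second reaction, kind by kind, in kcal/mol: 70.0 (electronic energy), 66.9 (with zero-point energy), 66.8 (enthalpy), 67.0 (free energy, harmonic, 1 atm), 67.0 (free energy, low modes after Grimme, 1 M).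

What does zero-point energy do to each barrier? In the calculation, adding zero-point energy moves the first reaction's barrier by -5.3 kcal/mol and the second reaction's by -3.1 kcal/mol: the first reaction's step is the lower by 2.2 kcal/mol. And what of the step that brings in the free energy? Here going from enthalpy to free energy (harmonic, 1 atm) moves the first reaction's barrier by +0.3 kcal/mol and the second's by +0.2 kcal/mol: about the same step in both. Is either zero-point step unusual among computed reactions of its own kind? Set against its group, -5.3 kcal/mol is the first reaction's zero-point step; the 1,593 computed reactions in which one molecule ends as more have a median of -4.2 kcal/mol, with the first tenth at -6.1 kcal/mol and the last at -2.3 kcal/mol: it lies between the two tenths. For the other, -3.1 kcal/mol is the second reaction's zero-point step; the 5,426 computed reactions in which one molecule stays one have a median of -2.2 kcal/mol, with the first tenth at -3.9 kcal/mol and the last at -0.9 kcal/mol: it lies between the two tenths. Does the change of standard state touch either number? Moving the standard state from 1 atm to 1 M leaves both free-energy barriers as they are: in each reaction one species goes in and one saddle point comes out. Where does that leave the two barriers side by side? Between the two ends of the list of energies, in electronic energy the first reaction's barrier is the higher by 2.4 kcal/mol, in free energy (low modes after Grimme, 1 M) by 0.2 kcal/mol: the gap has shrunk by 2.2 kcal/mol. How often does a pair of this kind show the same ordering of zero-point steps? The count over computed pairs is this: as in 73 of 100 pairs of this kind, the reaction whose molecule ends as more has the lower zero-point step.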